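The one bond that has to be made in `C/[N:2]=[CH:3]/[CH-:9][N+:7]#[C:5]c1cccc(C(F)(F)F)c1>>C[n:2]1[cH:3][cH:9][n:7][c:5]1-c1cccc(C(F)(F)F)c1` is C5-N2, and none has to be broken. The step drawn here, read from left to right, is a ring closure of a C-imidoyl nitrile ylide to an imidazole. In the reactant, N2 carries a methyl group and is joined by a double bond to C3, which bears one hydrogen. C3 is singly bonded to C9, a carbon with one hydrogen and a formal negative charge. C9 is bonded in turn to N7, which has a formal positive charge and a triple bond to C5. C5 bears the aryl group, a benzene ring with a trifluoromethyl group in the meta position relative to C5. The molecule is neutral overall, and N2 and C5 are the two ends of an open chain of five atoms. Bonding these ends closes a five-membered ring that holds N2, C3, C9, N7 and C5. In the Kekulé form of the product, C5-N7 drops to a double bond, C3-N2 drops to a single bond and C9-C3 rises to a double bond. The formal charges are gone from C9 and N7, N2 now has three single bonds, to the methyl carbon, C3 and C5, and C5 is bonded to both ring nitrogens as well as the aryl group. Counted from the reactant at its lowest located minimum: electronic energies, gas phase, geometries from B3LYP-D3(BJ)/def2-SVP throughout. Between B3LYP-D3(BJ)/def2-SVP and ωB97M-V/def2-TZVP this step's barrier moves by +0.7 kcal/mol: from 1.9 kcal/mol to 2.6 kcal/mol. Among the 77 steps of its class computed alike the median move is -0.5 kcal/mol; between -1.1 kcal/mol and +1.0 kcal/mol lie eight of ten: this step lies inside that span. The class's median move is small, -0.5 kcal/mol, so it is the allowance that counts; take what B3LYP-D3(BJ)/def2-SVP gives for the barrier of a next step computed alike, add the class's median, and the result estimates the ωB97M-V/def2-TZVP barrier within an allowance of 1.5 kcal/mol: eight of ten or more of the counted steps lay inside. If nothing is added, this step's barrier at B3LYP-D3(BJ)/def2-SVP is 0.7 kcal/mol off the one at ωB97M-V/def2-TZVP; the sum comes to 1.4 kcal/mol with the median, 1.2 kcal/mol away: within the allowance; for this one step adding the median widens the miss. The 77 steps counted include this step.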